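Look with me at `C[C@H:7]1C[NH:8][C@H]1C#N` and read off what surrounds the reacting atoms. You have a four-membered ring with one nitrogen in it. C7 is a ring carbon that carries a methyl group and the hydrogen H7. One of its ring neighbours is a methylene carbon, the other is the ring carbon that bears the cyano group. N8 is the ring nitrogen, with one hydrogen of its own, and it is joined to those same two ring carbons. C7 and N8 therefore stand across the ring from each other, with no bond between them.

What has to happen? Compare with `C[C-:7]1C[NH2+:8][C@H]1C#N`. H7 leaves carbon and arrives at nitrogen: C7-H7 breaks and N8-H7 forms. Where do the formal charges end up? As drawn, C7 is left with a negative charge and N8, now holding two hydrogens, has a positive one. The ring, the methyl group and the cyano group are drawn unchanged.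

The saddle point of this hydrogen shift, and the minima on both sides of it, were optimised at B3LYP-D3(BJ)/def2-SVP. Two questions are now open. How high is the barrier? And how does that number depend on the level at which you evaluate these structures? Before any energy, fix the convention: unless something else is named, an energy here is an electronic energy at B3LYP-D3(BJ)/def2-SVP in the gas phase, and a barrier is counted from the minimum at the reactant end of the path.

Begin with the dispersion term, which you can take out: at B3LYP-D3(BJ)/def2-SVP, in electronic energy, the D3(BJ) dispersion term moves the barrier, counted from the minimum at the reactant end of the path, by 0.1 kcal/mol, which counts as about the same. Now change the level altogether, keeping the structures. What does that do? For the next level, set against B3LYP-D3(BJ)/def2-SVP, M06-2X/def2-TZVP//B3LYP-D3(BJ)/def2-SVP moves the barrier, counted from the minimum at the reactant end of the path, by 0.3 kcal/mol, which counts as about the same, both in electronic energy in the gas phase. For the remaining level, set against B3LYP-D3(BJ)/def2-SVP, ωB97M-V/def2-TZVP//B3LYP-D3(BJ)/def2-SVP moves the barrier, counted from the minimum at the reactant end of the path, by 0.3 kcal/mol, which counts as about the same, both in electronic energy in the gas phase.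

With the shifts in hand, you can look at the barriers themselves: keeping the structures of the saddle point and of the minima on both sides as B3LYP-D3(BJ)/def2-SVP gave them, the barrier in electronic energy above the minimum at the reactant end of the path in the gas phase is 79.6 kcal/mol at B3LYP-D3(BJ)/def2-SVP, 79.7 kcal/mol at B3LYP/def2-SVP, 79.9 kcal/mol at M06-2X/def2-TZVP and 79.9 kcal/mol at ωB97M-V/def2-TZVP.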